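Start with the ring in which the bonds change: at the saddle point of `[CH:9]#[N+:8][NH-:2].COC(OC)/[CH:3]=[CH:4]/C>>COC(OC)[C@H:3]1[NH:2][N:8]=[CH:9][C@@H:4]1C`, the reacting atoms N2, N8, C9, C4 and C3 form a ring of five atoms.

The step drawn here, read from left to right, is a 1,3-dipolar cycloaddition of a nitrile imine to an alkene.

What can you read off the left side? In `[CH:9]#[N+:8][NH-:2]`, C9 carries one hydrogen and is drawn with a triple bond to N8, which bears the positive charge. N8 is joined to N2, which carries one hydrogen and the negative charge. In `C/[CH:4]=[CH:3]/C(OC)OC`, C3 and C4 are joined by a double bond. C3 bears the carbon with the two methoxy groups, and C4 bears a methyl group.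

Which bonds must form? Two of them: C9-C4 and N2-C3. C4-C3 drops to a single bond, and C9-N8, drawn triple on the left, stands double on the right. The product is a five-membered ring, with the methyl group on C4 and the carbon with the two methoxy groups on C3.

Two questions are open now. How high is the barrier of this step? And how far does that number differ from level to level? For what comes next, the level is B3LYP-D3(BJ)/def2-SVP in the gas phase, the energies are given in electronic energy and a barrier is counted from the separated molecules, unless something else is named. The saddle point and the minima on both sides were optimised at B3LYP-D3(BJ)/def2-SVP, and every other level here is a single point on those structures.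

Take the shifts ahead of the barriers. What does the dispersion term do at the geometry's own level? At B3LYP-D3(BJ)/def2-SVP, in electronic energy, the D3(BJ) dispersion term lowers the barrier, counted from the separated molecules, by 6.9 kcal/mol. Now a different functional on the same basis set: what does that change do to the number? Going from B3LYP-D3(BJ)/def2-SVP to ωB97X-D/def2-SVP//B3LYP-D3(BJ)/def2-SVP, in electronic energy in the gas phase, raises the barrier, counted from the separated molecules, by 2.8 kcal/mol. And with that functional on the other basis set, still counted from the geometry's own level? Going from B3LYP-D3(BJ)/def2-SVP to ωB97X-D/def2-TZVP//B3LYP-D3(BJ)/def2-SVP, in electronic energy in the gas phase, raises the barrier, counted from the separated molecules, by 5.8 kcal/mol.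

Only now come the barriers themselves, in the same order of levels. In the calculation, one set of structures, the saddle point and the minima on both sides as optimised at B3LYP-D3(BJ)/def2-SVP, gives a barrier in electronic energy above the separated molecules in the gas phase of 4.1 kcal/mol at B3LYP-D3(BJ)/def2-SVP, 11.0 kcal/mol at B3LYP/def2-SVP, 6.9 kcal/mol at ωB97X-D/def2-SVP and 9.9 kcal/mol at ωB97X-D/def2-TZVP.

What about the two ends of the step? Go back to the structures: you have two separate molecules on the left and one ring on the right, and the question is how much energy lies between the two sides. The calculation puts the step at a -65.4 kcal/mol reaction energy in electronic energy between the separate, relaxed molecules of the two sides at B3LYP-D3(BJ)/def2-SVP in the gas phase. Next comes a -58.5 kcal/mol reaction energy in electronic energy between the separate, relaxed molecules of the two sides at B3LYP/def2-SVP//B3LYP-D3(BJ)/def2-SVP in the gas phase. Then you have a -74.5 kcal/mol reaction energy in electronic energy between the separate, relaxed molecules of the two sides at ωB97X-D/def2-SVP//B3LYP-D3(BJ)/def2-SVP in the gas phase. The final level in the order brings a -67.6 kcal/mol reaction energy in electronic energy between the separate, relaxed molecules of the two sides at ωB97X-D/def2-TZVP//B3LYP-D3(BJ)/def2-SVP in the gas phase.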